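A: Begin with the molecule as drawn, `C[C@:5]1([C:4](N)=O)[C:2](=O)[C@@H:9]1O`. It is a three-membered carbon ring made of C5, C2 and C9. C5 carries a methyl group and the carboxamide carbon C4. C2 is the carbonyl carbon of the ring. C9 carries a hydroxyl group and a hydrogen.

B: Give me the labelled drawing too, and a word on what the labels are worth.

A: The labelled drawing is `C[C@:5]1([C:4](N)=O)[C:2](=O)[C@@H:9]1O`. Which of several like atoms carries a label into the next step is our convention, no finding; otherwise an atom keeps its label throughout. From the first structure to the last, by the labels: C4-C9 is there at the end and was not at the start; C2-C9 and C4-C5 were there at the start and are not at the end; C2-C4 forms and breaks again on the way.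

B: That leaves several things to ask. Which bonds change in which step? What molecule stands where the two steps meet? How high is each barrier?

A: Take the steps one by one. In step 1 C2-C4 forms and C2-C9 and C4-C5 break.

B: What molecule does that give?

A: It gives `C/C(=C\O)C(=O)C(N)=O`, with labels `C/[C:5]([C:2](=O)[C:4](N)=O)=[CH:9]\O`. The small ring is gone and the skeleton is acyclic. C2 keeps its oxygen and its bond to C5, and C2-C4 is the new bond, which places two carbonyl carbons side by side. In this product C2 and C9 are no longer bonded, and C4 is no longer bonded to C5. C5-C9 rises to a double bond, with the hydroxyl group on C9 and the methyl group on C5.

B: Before any energy, the conventions.

A: Here they are. A barrier counts from the molecule before its step, optimised on its own; all energies are electronic energies, without zero-point or thermal corrections, at B3LYP-D3/TZVP in the gas phase. The energies are the RGD1 data set's own, at B3LYP-D3/TZVP; the set tied each saddle point to its reaction by a trained classifier and reports no path followed from any of them at a DFT level; bond orders and charges are ours, at B3LYP-D3(BJ)/def2-SVP on its geometries. The data set lists step 1 in the opposite direction: there the side told here as the reactant is listed as the product, and the barrier told here is counted from the data set's own energies of the saddle point and of that side.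

B: How high is the barrier, then?

A: For this ring opening the calculation finds a barrier of 54.4 kcal/mol for step 1. Beside it stands a reaction energy of -36.6 kcal/mol for step 1. The way back has a reverse barrier of 91.0 kcal/mol for step 1.

B: And the picture at the saddle point? What shape do the reacting atoms take, and how long are the changing bonds?

A: The reacting atoms C2, C4, C5 and C9 form a ring of four atoms there. The distances are 1.68 Å for C2-C9 and 2.30 Å for C4-C5 and 2.05 Å for C2-C4 at the saddle point of step 1.

B: And the bond orders?

A: A word on the terms. By bond order is meant the Wiberg bond order in the IAO basis, by charge the IAO charge, at B3LYP-D3(BJ)/def2-SVP on the data set's geometries. The two breaking bonds show a bond order of 0.66 for C2-C9 at the saddle point of step 1 and a bond order of 0.25 for C4-C5. Next to them stand a bond order of 0.31 for C2-C4 and a bond order of 1.07 for C5-C9.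

B: On to the second step. What changes in it?

A: In step 2 C4-C9 forms and C2-C4 breaks. The carboxamide carbon C4 sits on C2 in the reactant of this step and on C9 in its product.

B: Show me that product.

A: It is `CC(=C=O)C(O)C(N)=O`, with labels `C[C:5](=[C:2]=O)[CH:9](O)[C:4](N)=O`. C9 now has four single bonds: to C5, to C4, to its hydroxyl oxygen and to a hydrogen. C4-C9 is the new bond. C2-C4 is lost, and C2 is left with two neighbours, C5 and its oxygen, each drawn with a double bond. C2-C5 rises to a double bond and C5-C9 drops to a single bond. The unit of C5, C2 and oxygen is a ketene group, and the molecule has no ring.

B: How high is this barrier?

A: Computed for it is a barrier of 68.3 kcal/mol for step 2. With it comes a reaction energy of 11.4 kcal/mol for step 2. The way back has a reverse barrier of 57.0 kcal/mol for step 2.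

B: What does its saddle point look like?

A: Here too the reacting atoms, C4, C9, C5 and C2, form a ring of four atoms. The optimised structure has 2.18 Å for C4-C9 and 2.09 Å for C2-C4 at the saddle point of step 2. The forming and the breaking bond show a bond order of 0.33 for C4-C9 and a bond order of 0.34 for C2-C4. The two bonds that change their order have a bond order of 1.46 for C2-C5 and a bond order of 1.18 for C5-C9.

B: With the last structure reached, what does the profile look like as a whole?

A: A caution comes before the numbers. The data set computed each step by itself, as a separate entry. Laying them end to end is our doing: one entry's product is the next entry's reactant, and its energies in the two entries agree within 0.05 kcal/mol. Nothing in the numbers says that a molecule would take this road. With that said, the heights. The profile has the product of step 1 lying 36.6 kcal/mol below the starting molecule.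

B: Now the two barriers side by side.

A: Judged by electronic energy, step 2 is the slowest step of this chain: its barrier, 68.3 kcal/mol, is the largest, and it is also the largest rise to any later saddle point. The highest point of this chain, the saddle point of step 1, does not belong to its slowest step: the largest barrier is step 2's.

B: Then the top of the profile, and where it closes.

A: On the top: the saddle point of step 1, 54.4 kcal/mol above the starting molecule, is the highest point of this chain. On the close: the end of this chain lies 25.2 kcal/mol below the starting molecule.

B: And the arithmetic for the second saddle point.

A: Laid out line by line: the product of step 1 lies 36.6 kcal/mol below the starting molecule; step 2's barrier is 68.3 kcal/mol; so its saddle point lies 31.7 kcal/mol above the starting molecule.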